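The question: for the ring closure `COC(=O)Oc1ccc[c:4]([N:6]=[N+:1]=[N-:5])[n:7]1>>COC(=O)Oc1ccc[c:4]2[n:6][n:1][n:5][n:7]12`, which bonds have to be made and broken, and how high is the barrier to it?

One bond has to be made, N7-N5, and none has to be broken. N7 is the ring nitrogen of the pyridine, and N5 is the free end of the azide group on the neighbouring ring carbon C4. The chain runs C4, N6, N1, N5: N6 is the nitrogen bonded to the ring, N1 is the central nitrogen and N5 is the terminal one. C4 and N7 are neighbours in the ring, so N7-N5 closes a new ring. The product is drawn with a five-membered ring fused to the original six-membered ring, and the two rings share one bond. Read around the new ring, the atoms are C4, N6, N1, N5 and N7.

In the reactant N7 has two neighbours, C4 and the carbon bearing the methyl carbonate group; in the product it has a third, N5. N5 has one neighbour in the reactant, N1, and two in the product, N1 and N7. Further bonds change without being made or broken. C4-N6 is drawn single in the reactant and gains double-bond character. N1-N5 is drawn double in the azide, becomes a bond of the new ring and drops in computed bond order, though it stays double in the product's Kekulé form. N6-N1, also drawn double in the azide, is single in that form. The azide is drawn with formal charges, plus on N1 and minus on N5, and the product is drawn with none. The three ring carbons that carry hydrogen and the methyl carbonate group keep their connections. One molecule goes in, one molecule comes out, and every atom stays in it. The height in question is that of one saddle point between the azide and the fused rings.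

No structure was relaxed in a solvent: each number there rests on single points at the gas-phase geometries and is set against the gas phase; energies are electronic, at B3LYP-D3(BJ)/def2-SVP, the barrier counted from the minimum at the reactant end of the path; 0.5 kcal/mol or less counts as about the same. For this ring closure the calculation gives a barrier of 22.9 kcal/mol in the gas phase. Acetonitrile lowers the barrier by 1.1 kcal/mol in the conductor-like model and lowers it by 2.1 kcal/mol in SMD. Toluene lowers the barrier by 0.5 kcal/mol in the conductor-like model and lowers it by 1.4 kcal/mol in SMD: the first counts as about the same as in the gas phase. Acetonitrile leaves the barrier 0.6 kcal/mol below where toluene leaves it, both in the conductor-like model. The charges are IAO charges. The labelled atoms are the azide nitrogens N6, N1 and N5, the ring nitrogen N7 and the ring carbon C4; at them N7-N5 forms, C4-N6 gains double-bond character and N1-N5 drops in computed bond order. At the transition state the labelled atoms bear 0.41 e less charge, signs aside, than at the reactant end of the path. In every 100 steps computed alike whose labelled atoms bear over 0.10 e less charge, signs aside, at the transition state, acetonitrile in the conductor-like model lowers the barrier in 31, raises it in 32 and leaves it about the same in 37: this step belongs to the 31 with the lower barrier; in SMD acetonitrile lowers this step's barrier.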